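`[H]/N=C(N)\[CH:7]=[C:8](\[NH2:9])[CH2:5]C`

On C8 of `[H]/N=C(N)\[CH:7]=[C:8](\[NH2:9])[CH2:5]C` sit two groups: an amino group, whose nitrogen is N9, and an ethyl group, bound through its methylene carbon C5. C8 is double-bonded to C7, and C7 carries one hydrogen and the central carbon of an amidine unit, which in turn holds an imine nitrogen and an amino group. The step as drawn is `[H]/N=C(N)\[CH:7]=[C:8](\[NH2:9])[CH2:5]C>>[H]/N=C(/N)[CH:7]([C-:8]=[NH2+:9])[CH2:5]C`. Steps of two public data sets, computed anew, with the same pattern of forming, breaking and order-changing bonds between the same elements make up its class.

As a synthetic chemist I read this as a shift of the whole ethyl group from one alkene carbon to its neighbour. The reactant is an open chain with no ring and no formal charge. The C5-C8 bond breaks and the C5-C7 bond forms, so the ethyl group ends up on C7. C5 keeps its methyl group and its two hydrogens. The C7-C8 bond drops to a single bond. The C8-N9 bond rises to a double bond. No hydrogen changes place anywhere in the molecule, and the amidine unit stays bound to C7 through the same carbon. At the saddle point C5, C7 and C8 form a ring of three atoms, and the C8-N9 bond lies outside that ring.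

What is new in the product is a saturated C7 with four different groups on it: its hydrogen, the ethyl group, the amidine carbon and C8. C8 now has just two neighbours, C7 and N9, and bears a formal negative charge. N9 keeps two hydrogens and bears a formal positive charge, so the molecule as a whole stays neutral.

Gas phase, electronic energies, barriers from the minimum at the reactant end of the path; the geometries come from B3LYP-D3(BJ)/def2-SVP.

80.0 kcal/mol at B3LYP/def2-SVP, 79.5 kcal/mol at B3LYP-D3(BJ)/def2-SVP: this step's barrier moves by -0.5 kcal/mol between the two.

In its class, 116 steps computed alike, the same change comes to -0.1 kcal/mol in the median and to between -0.6 kcal/mol and +0.3 kcal/mol in eight of ten: this step lies inside that span.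

The class's median move, -0.1 kcal/mol, is small: what counts on a next step of this class computed alike is the allowance: the barrier at B3LYP/def2-SVP with the median added came within 0.5 kcal/mol of the barrier at B3LYP-D3(BJ)/def2-SVP in eight of ten or more of these steps.

For this step too the sum came within the allowance: 79.9 kcal/mol, 0.4 kcal/mol from its barrier at B3LYP-D3(BJ)/def2-SVP; taken as it is, the barrier at B3LYP/def2-SVP misses that at B3LYP-D3(BJ)/def2-SVP by 0.5 kcal/mol; this step is one of the 116 steps counted.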